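`CC(=O)[CH:7]=[N+:6]=[N-:4].C[C:5](C1CC1)=[S:9]`

Which bonds have to be made, and which have to give way, among the labelled atoms C7, N6, N4, C5 and S9 of `CC(=O)[CH:7]=[N+:6]=[N-:4].C[C:5](C1CC1)=[S:9]>>CC(=O)[C@H:7]1[N:6]=[N:4][C@@:5](C)(C2CC2)[S:9]1`? As drawn, from left to right, this step is a 1,3-dipolar cycloaddition of a diazo compound to a thiocarbonyl group. Two bonds form: C7-S9 and N4-C5. C7-N6 drops to a single bond, and so does S9-C5. The bond between N6 and N4 is drawn double on both sides of the arrow.

The molecule on the left supplies a chain of three atoms, C7, N6 and N4. C7 is the diazo carbon: it carries one hydrogen and an acetyl group, and it has a double bond to N6. N6 bears a formal positive charge. N4 is the end of the chain, bears a formal negative charge and has no other substituent. The molecule on the right is a thioketone. Its carbon, C5, carries a methyl group and a cyclopropyl group and has a double bond to S9, which has no other substituent.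

Each new bond joins one end of the chain to one end of the carbon-sulfur double bond: C7 takes S9, and N4 takes C5. The product has a new five-membered ring with no formal charges on it. In that ring S9 links C7 to C5, and the two nitrogens link them along the other path. C7 now bears its hydrogen, its acetyl group, N6 and S9; C5 bears its methyl group, its cyclopropyl group, N4 and S9. Both are drawn as stereocentres.

On geometries from B3LYP-D3(BJ)/def2-SVP throughout: electronic energies in the gas phase, with barriers from the separated molecules. This step's barrier is 13.3 kcal/mol at M06-2X/def2-TZVP and 11.7 kcal/mol at ωB97M-V/def2-TZVP: it moves by -1.6 kcal/mol. Over 30 steps of the class, computed alike, that change has a median of -1.0 kcal/mol; its middle eight tenths run from -1.6 kcal/mol to -0.4 kcal/mol: this step lies at the lower edge of that span. In eight of ten or more of these steps the class's median, added to the barrier at M06-2X/def2-TZVP, gave the barrier at ωB97M-V/def2-TZVP to within 0.6 kcal/mol: on a next step of the class computed alike allow for that much. For this step too the sum came within the allowance: 12.3 kcal/mol, 0.6 kcal/mol from its barrier at ωB97M-V/def2-TZVP; without the median added the miss is 1.6 kcal/mol; this step is one of the 30 steps counted.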